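Notes to self on this one step, drawn with its labels: `Cc1ccc([C:10](=[O:2])[CH:9]=[C:8]=[O:6])cc1.C[C:4](C(F)(F)F)=[O:7]>>Cc1ccc([C:10]2=[CH:9][C:8](=[O:6])[O:7][C@:4](C)(C(F)(F)F)[O:2]2)cc1`.

On seeing the structures the forecaster pictured O2, C10, C9 and C8 as a four-atom unit and C4 with O7 as a two-atom unit.

As drawn, from left to right, this step is a [4+2] cycloaddition of an alpha-oxoketene with a carbonyl compound to a 1,3-dioxin-4-one.

Partner A is `Cc1ccc([C:10](=[O:2])[CH:9]=[C:8]=[O:6])cc1`, which bears O2, O6, C8, C9 and C10, and partner B is `C[C:4](=[O:7])C(F)(F)F`, which bears C4 and O7.

Reading the drawing for myself: C10 carries the aryl ring and O2, C9 links C10 to C8, and C8 carries O6. C4 carries O7, a methyl group and the trifluoromethyl group. Two bonds form, O2-C4 and C8-O7. O2-C10 drops to a single bond, C10-C9 rises to a double bond, C9-C8 drops to a single bond and C4-O7 drops to a single bond. The product carries a six-membered ring. C4 ends up bound to both O2 and O7.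

The forecaster reasoned that C8 would be the natural site of first contact, with O7 acting as the nucleophile. The forecaster thought that O2-C4 would normally lag well behind. The trifluoromethyl group was thought to pull electron density away from C4 and so to help that bond along. That same group should also lower the basicity of O7 and should slow the first contact slightly. The forecaster concluded that the two bonds would be closer in progress than usual, with C8-O7 still ahead. The forecaster reasoned that a high-energy ketene heading for a stable lactone should face a low barrier. The forecaster expected C8-O7 to be the shorter of the two forming bonds and expected the transition state to sit centrally on the path.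

Now the calculation. The saddle point has a single imaginary frequency of 158i cm-1.

Take the bond closing on C4. The optimised structure has O2-C4 measuring 2.10 Å at the transition state and O2-C4 measuring 1.42 Å at the product end of the path. The blind forecast of 2.05 Å for O2-C4 at the transition state is 0.05 Å shorter than the calculated value and counts as a hit.

On the ketene side there is C8-O7 measuring 2.09 Å and C8-O7 measuring 1.39 Å at the product end of the path. The blind forecast of 1.85 Å for C8-O7 at the transition state is 0.24 Å shorter than the calculated value.

Lengths alone give only part of the picture of this structure, so bond orders come next. By bond order is meant the Wiberg bond order in the IAO basis, by charge the IAO charge, at B3LYP-D3(BJ)/def2-SVP. The two new contacts show O2-C4 with a bond order of 0.20 at the transition state and C8-O7 with a bond order of 0.20. O2-C4 stands at 21% of its change in bond order, and C8-O7 stands at 20% of its change in bond order. On average the two forming bonds stand at 20% of their change in bond order. The blind forecast that the transition state would be central does not hold: the saddle point is early. At the transition state, O2-C4 and C8-O7 are about equally far along. As for the motion over the saddle point, of the stretching of the two forming bonds in the imaginary mode, C8-O7 makes up 67%.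

Now the bonds already present in the two molecules. Partner A shows C10-C9 with a bond order of 1.19 at the transition state, O2-C10 with a bond order of 1.57 and C9-C8 with a bond order of 1.47. Partner B shows C4-O7 with a bond order of 1.66.

Next, the electrons between the two molecules. The partners carry a net charge of 0.02 e on partner A at the transition state and a net charge of -0.02 e on partner B at the transition state. For the frontier orbitals, the gap from the HOMO of partner A to the LUMO of partner B at B3LYP-D3(BJ)/def2-SVP, 5.3 eV, is smaller than the gap from the HOMO of partner B to the LUMO of partner A at B3LYP-D3(BJ)/def2-SVP, 6.1 eV.

That leaves the energies. Unless something else is named, an energy here is an electronic energy at PBE0-D3(BJ)/def2-TZVP on geometries from B3LYP-D3(BJ)/def2-SVP in the gas phase, and a barrier is counted from the separated molecules. Bending the molecules into shape comes first: the electronic distortion energy of partner B at B3LYP-D3(BJ)/def2-SVP in the gas phase, 4.2 kcal/mol, is smaller than that of partner A, 11.2 kcal/mol. Opposite that cost stands an electronic interaction energy of -18.3 kcal/mol between the two distorted partners at the transition state at B3LYP-D3(BJ)/def2-SVP in the gas phase. Across the whole step the calculation has a -33.0 kcal/mol reaction energy in electronic energy between the separate, relaxed molecules of the two sides at PBE0-D3(BJ)/def2-TZVP//B3LYP-D3(BJ)/def2-SVP in the gas phase.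

The climb comes out as a barrier in electronic energy above the complex of the two partners at PBE0-D3(BJ)/def2-TZVP//B3LYP-D3(BJ)/def2-SVP in the gas phase that comes to 8.3 kcal/mol. The second figure for the climb is a barrier in electronic energy above the separated molecules at PBE0-D3(BJ)/def2-TZVP//B3LYP-D3(BJ)/def2-SVP in the gas phase that comes to 1.9 kcal/mol. The blind forecast of 10.0 kcal/mol for the barrier in electronic energy above the separated molecules at PBE0-D3(BJ)/def2-TZVP//B3LYP-D3(BJ)/def2-SVP in the gas phase lies 8.1 kcal/mol over the calculated value.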